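`C[C:1]1=[CH:2][CH:8]=[CH:5]CC1.O=C[C:6]#[C:3]c1ccccc1`

Notes to self. Bonds to make: C1-C3 and C5-C6, in `C[C:1]1=[CH:2][CH:8]=[CH:5]CC1.O=C[C:6]#[C:3]c1ccccc1>>C[C@:1]12CC[C@H:5]([CH:8]=[CH:2]1)[C:6](C=O)=[C:3]2c1ccccc1`. Those are the two that form, and none breaks; everything else is a change of order along the drawn chains. C1-C2 drops to a single bond, C8-C5 drops to a single bond, C2-C8 rises to a double bond, and C3-C6 goes from triple to double.

Reading the atoms off: in `C[C:1]1=[CH:2][CH:8]=[CH:5]CC1` the carbons C1, C2, C8 and C5 make up the diene inside a six-membered ring, with the methyl group on C1. In `O=C[C:6]#[C:3]c1ccccc1` the triple bond C3-C6 carries the phenyl group on C3 and the aldehyde group on C6. In the product `C[C@@:1]12[CH:2]=[CH:8][C@@H:5](CC1)[C:6](C=O)=[C:3]2c1ccccc1`, C1 and C5 are bridgeheads, joined by three bridges of two carbons each. At the saddle point the reacting atoms form a ring of six atoms.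

As drawn, from left to right, this step is a Diels-Alder reaction with an alkyne as the dienophile. Turning an acyl group about its bond to the alkyne carbon can give more than one saddle point, and only one of them is given here, so its barrier is not shown to be the lowest; a check of eight reactions of amide, aldehyde, trifluoromethyl ketone and diester alkynes (b3lyp-d3bj with def2-svp, up to five starts each) found two to four, the two lowest about the same in height on six, close on two.

The saddle point and the minima on both sides were optimised at B3LYP-D3(BJ)/def2-SVP in gas phase; the other levels below are single points on those geometries. Open questions: how high is this saddle point above the separated molecules, how far does that number differ from level to level, and what does the product side come to? Here the level is B3LYP-D3(BJ)/def2-SVP in the gas phase, energies are told in electronic energy and a barrier is measured from the separated molecules, save where something else is named.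

Shifts come ahead of the barriers in these notes, one level at a time. With B3LYP-D3(BJ)/def2-SVP as the reference, B3LYP/def2-SVP//B3LYP-D3(BJ)/def2-SVP gives a barrier, counted from the separated molecules, that is 13.1 kcal/mol higher, in electronic energy in the gas phase. The next level changes the basis set: with B3LYP-D3(BJ)/def2-SVP as the reference, B3LYP-D3(BJ)/6-31G(d)//B3LYP-D3(BJ)/def2-SVP moves the barrier, counted from the separated molecules, by no more than 0.3 kcal/mol, in electronic energy in the gas phase: the two values count as about the same. Then comes a pair of levels sharing a name, one basis set and then the other. With B3LYP-D3(BJ)/def2-SVP as the reference, M06-2X/6-31G(d)//B3LYP-D3(BJ)/def2-SVP gives a barrier, counted from the separated molecules, that is 4.9 kcal/mol higher, in electronic energy in the gas phase. Its partner in the pair: with B3LYP-D3(BJ)/def2-SVP as the reference, M06-2X/def2-TZVP//B3LYP-D3(BJ)/def2-SVP gives a barrier, counted from the separated molecules, that is 8.2 kcal/mol higher, in electronic energy in the gas phase. The last level on my way through: with B3LYP-D3(BJ)/def2-SVP as the reference, PBE0-D3(BJ)/def2-TZVP//B3LYP-D3(BJ)/def2-SVP gives a barrier, counted from the separated molecules, that is 2.0 kcal/mol higher, in electronic energy in the gas phase.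

And the barriers themselves, in that same order of levels? Level after level on the same structures (the saddle point and the minima on both sides, from B3LYP-D3(BJ)/def2-SVP), the barrier in electronic energy above the separated molecules in the gas phase reads 10.1 kcal/mol at B3LYP-D3(BJ)/def2-SVP, 23.2 kcal/mol at B3LYP/def2-SVP, 9.8 kcal/mol at B3LYP-D3(BJ)/6-31G(d), 15.0 kcal/mol at M06-2X/6-31G(d), 18.3 kcal/mol at M06-2X/def2-TZVP and 12.1 kcal/mol at PBE0-D3(BJ)/def2-TZVP.

Now the product side, again in the same order, with the geometry's own level at the head. At the head stands a reaction energy that comes to -52.2 kcal/mol in electronic energy between the separate, relaxed molecules of the two sides at B3LYP-D3(BJ)/def2-SVP in the gas phase. Next comes a reaction energy that comes to -38.2 kcal/mol in electronic energy between the separate, relaxed molecules of the two sides at B3LYP/def2-SVP//B3LYP-D3(BJ)/def2-SVP in the gas phase. The change of basis set brings a reaction energy that comes to -52.2 kcal/mol in electronic energy between the separate, relaxed molecules of the two sides at B3LYP-D3(BJ)/6-31G(d)//B3LYP-D3(BJ)/def2-SVP in the gas phase. The pair gives a reaction energy that comes to -55.1 kcal/mol in electronic energy between the separate, relaxed molecules of the two sides at M06-2X/6-31G(d)//B3LYP-D3(BJ)/def2-SVP in the gas phase, and then a reaction energy that comes to -48.9 kcal/mol in electronic energy between the separate, relaxed molecules of the two sides at M06-2X/def2-TZVP//B3LYP-D3(BJ)/def2-SVP in the gas phase. Closing my list is a reaction energy that comes to -56.1 kcal/mol in electronic energy between the separate, relaxed molecules of the two sides at PBE0-D3(BJ)/def2-TZVP//B3LYP-D3(BJ)/def2-SVP in the gas phase.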